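`C[C:1]#[N+:8][CH2-:7].CCC[C:9](C)=[CH2:4]>>CCC[C@@:9]1(C)[CH2:7][N:8]=[C:1](C)[CH2:4]1`

`C[C:1]#[N+:8][CH2-:7].C[C:9](CC#N)=[CH2:4]>>C[C:1]1=[N:8][CH2:7][C@@:9](C)(CC#N)[CH2:4]1`

Taken from left to right as drawn, each of the two reactions is a 1,3-dipolar cycloaddition of a nitrile ylide to an alkene.

The propyl member, drawn first, has a propyl group on C9 of the alkene; the cyanomethyl member, drawn second, has a cyanomethyl group in that spot. The left-hand side of each member holds two molecules. One is the same nitrile ylide, with a methyl group on C1, a triple bond from C1 to N8, and C7 as the methylene end on N8; N8 carries the formal plus charge and C7 the formal minus. The other is the alkene, with C4 as its methylene end, double-bonded to C9, which also bears a methyl group. The right-hand side of each member is one molecule, with a five-membered ring that holds one nitrogen. Two new bonds make that ring: C1-C4 forms and C7-C9 forms. C4-C9 drops to a single bond. The triple bond of the ylide appears as a carbon-nitrogen double bond in the ring, and the two formal charges are gone. The changed group sits directly on C9 on both sides, on an atom whose bonds change: on the left C9 is an alkene carbon, on the right a ring carbon. In the cyanomethyl member a methylene carbon stands between C9 and the cyano group.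

Two reaction energies within 1.0 kcal/mol of each other are too close to call; otherwise the more negative one is named as the lower; one definition serves both members: right-hand side less left-hand side, taken between the separate, relaxed molecules of the two sides; what is compared throughout is the electronic reaction energy in the gas phase; reactants and products keep the structures optimised at B3LYP-D3(BJ)/def2-SVP, at whichever level their energy is computed.

The propyl member has a reaction energy of -61.9 kcal/mol at B3LYP/def2-SVP, the cyanomethyl member one of -63.9 kcal/mol: the cyanomethyl member is lower in reaction energy by 2.0 kcal/mol.

The propyl member's reaction energy at B3LYP-D3(BJ)/def2-SVP amounts to -69.9 kcal/mol, the cyanomethyl member's to -71.8 kcal/mol; the two differ by 1.9 kcal/mol, with the cyanomethyl member the lower.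

Subtracting the propyl member's reaction energy from the cyanomethyl member's gives the energy of a formal exchange: the cyanomethyl member's reaction forwards, the propyl member's backwards.

Putting B3LYP-D3(BJ)/def2-SVP in place of B3LYP/def2-SVP shifts the propyl member's reaction energy by -8.0 kcal/mol and the cyanomethyl member's by -7.9 kcal/mol; with its sign, the difference is -2.0 kcal/mol before and -1.9 kcal/mol after the change, 0.1 kcal/mol apart.

In this class, where 328 pairs of 315 reactions are counted, the median shift of a reaction energy is 7.4 kcal/mol in size, the median change of a difference 0.7 kcal/mol; eight in ten differences change by 1.3 kcal/mol or less; ranking is possible at B3LYP/def2-SVP for 192 pairs: at B3LYP-D3(BJ)/def2-SVP the ranking comes out the same in 170, opposite in 2, too close to call in 20; this pair was itself counted for the class.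

For one more pair from the class, the difference at B3LYP/def2-SVP serves as the estimate at B3LYP-D3(BJ)/def2-SVP, to within 1.3 kcal/mol eight times out of ten; in 170 of the 192 ranked pairs the lower member stays the same; a difference changes by 0.7 kcal/mol in the median, a reaction energy on its own shifts by 7.4 kcal/mol: at least twice as much; the counts compare one setting with the other and give no verdict on either level.

This pair: a change of 0.1 kcal/mol in the difference, within the 1.3 kcal/mol that covers eight pairs in ten; the cyanomethyl member stays the lower member, at B3LYP/def2-SVP and at B3LYP-D3(BJ)/def2-SVP.

How often such an estimate holds was counted on some computed cases of the class; for further cases it may hold less often.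

With the geometries unchanged, a better level, ωB97M-V/def2-TZVP, gives reaction energies of -77.1 kcal/mol for the propyl member and -78.8 kcal/mol for the cyanomethyl member.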